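In `CC[CH:2]=[C:7]=O.FC(F)(F)C=[C:4]=[O:1]>>CC[C@H:2]1[C:7](=O)[O:1]/[C:4]1=C\C(F)(F)F`, the bonds to be made are C2-C4 and C7-O1, and the bonds to be reduced in order are C2-C7 and C4-O1. As drawn, from left to right, this step is a [2+2] cycloaddition of two ketenes to a 4-alkylidene beta-lactone (the diketene type). The left-hand molecule is ethylketene: C2 carries an ethyl group and one hydrogen and is doubly bonded to C7, the central carbon of the ketene, which is doubly bonded in turn to an oxygen that bears no label. The right-hand molecule is trifluoromethylketene: its central carbon C4 is doubly bonded to O1 on one side and, on the other, to an unlabelled carbon that carries one hydrogen and the trifluoromethyl group. Each ketene thus offers one of its two cumulated double bonds to the new ring: C2-C7 in ethylketene and C4-O1 in trifluoromethylketene. The other two double bonds, from C7 to its unlabelled oxygen and from C4 to its unlabelled carbon, stand on both sides of the arrow. C2-C4 joins the ethyl-bearing carbon of ethylketene to the central carbon of trifluoromethylketene, and C7-O1 joins the central carbon of ethylketene to the oxygen of trifluoromethylketene. C2-C7 drops to a single bond, and C4-O1 drops to a single bond. New in the product is a four-membered ring of C2, C7, O1 and C4. C7 now bears an exocyclic carbonyl oxygen, C4 an exocyclic double bond drawn with the trifluoromethyl group on the same side as O1, and C2 is a stereocentre, drawn as one enantiomer. The geometries come from B3LYP-D3(BJ)/def2-SVP; the barriers, electronic energies in the gas phase, count from the separated molecules. From B3LYP/def2-SVP to B3LYP-D3(BJ)/def2-SVP this step's barrier goes from 19.3 kcal/mol to 13.1 kcal/mol: by -6.2 kcal/mol. The class's own record, 266 steps computed alike: a median move of -6.1 kcal/mol, eight of ten from -7.6 kcal/mol to -4.8 kcal/mol: this step lies inside that span. The barrier at B3LYP/def2-SVP with the class's median added came within 1.5 kcal/mol of the barrier at B3LYP-D3(BJ)/def2-SVP in eight of ten or more of these steps: allow for as much on a next step of the class. Tried on this step: 13.2 kcal/mol expected, 13.1 kcal/mol found at B3LYP-D3(BJ)/def2-SVP: off by 0.1 kcal/mol, inside the allowance.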